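Let us put the two reactants on the board side by side: `[H]/N=[CH:7]\[CH:8]=[C:3](\N)[O:1]C` and `[H]/N=[CH:7]\[C:8](C)=[C:3](\N)[O:1]C`. We read off what is drawn. O1 is the oxygen of the methoxy group and is bonded to C3, which also carries the amino group. C3 is double-bonded to C8, and C8 is bonded to C7, the imine carbon. The one thing we change is the group on C8: hydrogen in one member, methyl in the other. C8 is itself a reacting atom, one of the four that make up the ring at the transition state.

What must happen between reactant and products is plain from the drawings. C7-O1 forms, C8-C7 breaks and C3-O1 breaks. For the hydrogen member we write `[H]/N=[CH:7]\[CH:8]=[C:3](\N)[O:1]C>>[H]/N=[CH:7]\[O:1]C.N[C:3]#[CH:8]`, and the methyl member gives the same imidate together with `CC#CN`.

Before any number, we recall what somebody with only these drawings said. The forecaster reasoned that a methyl on C8 would be pressed between its neighbouring groups in the reactant. It expected C8 to straighten toward an alkyne carbon at the transition state, so that part of this pressure would be released. The forecaster thought that an alkyl group would also stabilise a carbon that is acquiring triple-bond character. It reasoned that the methyl would offset a deficit of electrons at C8 as the bond to C7 loosens. The forecaster judged the substituent to be a spectator, and it therefore expected only a slight advantage for the methyl member.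

Now we need energies, and we fix the convention: unless something else is named, an energy here is an electronic energy at B3LYP-D3/TZVP in the gas phase, and a barrier is counted from the reactant as the data set optimised it on its own. The energies are the RGD1 data set's own, at B3LYP-D3/TZVP; the set assigned each saddle point to its reaction with a trained classifier and reports no path followed from any of them at a DFT level; bond orders and charges are ours, at B3LYP-D3(BJ)/def2-SVP on the data set's geometries. For the effect of our one change, the calculation gives that the barrier in electronic energy at B3LYP-D3/TZVP in the gas phase (above the reactant as the data set optimised it on its own) of the methyl member lies 4.9 kcal/mol below that of the hydrogen member. On which member it is: the blind forecast that the methyl member would have the lower barrier holds: the barrier in electronic energy at B3LYP-D3/TZVP in the gas phase (above the reactant as the data set optimised it on its own) for the hydrogen member, 85.3 kcal/mol, is higher than that for the methyl member, 80.4 kcal/mol. On the size of the gap: the blind forecast of 1.5 kcal/mol for the gap by which the methyl member would lie below the other, both barriers taken in electronic energy at B3LYP-D3/TZVP in the gas phase (above the reactant as the data set optimised it on its own), came out 3.4 kcal/mol too small.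

Next we look at each saddle point, and for that we note that the bond orders are of Wiberg's kind, in the IAO basis, at B3LYP-D3(BJ)/def2-SVP on the data set's geometries. The methyl stands on C8. The bond we ask about next is C8-C7. In the calculation, C7-O1 is further along than C8-C7 at the transition state of the hydrogen member, and at the transition state of the methyl member, C8-C7 is less advanced than C7-O1. Then the bond from C3 to oxygen: at the transition state of the hydrogen member, C3-O1 is further along than C7-O1, and at the transition state of the methyl member, C7-O1 is less advanced than C3-O1. Setting the two pictures against each other, the calculation finds that the two members are about the same in the mean share of their change in bond order that the three forming and breaking bonds have made, the share of its change in bond order that C7-O1 has made, the share of its change in bond order that C8-C7 has made, the share of its change in bond order that C3-O1 has made and the synchronicity, all at the transition state. On where the saddle points lie, the transition state is central in both members. What remains is the product side, where the calculation gives that the reaction energy in electronic energy at B3LYP-D3/TZVP in the gas phase (between the molecules of the two sides, each as the data set optimised it on its own) for the methyl member, 36.8 kcal/mol, is lower than that for the hydrogen member, 40.0 kcal/mol.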